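Which bonds change in the reaction `C/[C:1](=[CH:4]/[CH:6]=[N:5]/C1CC1)[O:8][SiH:9](C)C>>C[C:1](/[CH:4]=[CH:6]\[N:5](C1CC1)[SiH:9](C)C)=[O:8]`, and what barrier does it have?

On the left, C1 carries a methyl group and O8 and is doubly bonded to C4. O8 also carries Si9, and Si9 bears one hydrogen and two methyl groups. N5 carries a cyclopropyl group and is doubly bonded to C6, while C4 and C6 each bear one hydrogen and are joined by a single bond. As drawn, from left to right, this step is a 1,5-shift of a silyl group from oxygen to nitrogen.

The reactant is one neutral molecule, a silyl enol ether joined through C4 and C6 to an imine. O8 and N5 are the two ends of an unbranched chain of five atoms: O8, C1, C4, C6, N5. The product contains the same atoms as the reactant. Between the two structures, N5-Si9 forms and O8-Si9 breaks. All four bonds of the chain change order: C1-O8 rises to a double bond, C6-C4 rises to a double bond, C4-C1 drops to a single bond, and N5-C6 drops to a single bond. Si9 has four bonds on both sides: one to hydrogen, two to methyl carbons, and one to O8 on the left or N5 on the right. The methyl group on C1, the hydrogens on C4 and C6 and the cyclopropyl group on N5 each stay on the same atom. New in the product are a ketone carbonyl group at C1, a carbon-carbon double bond between C4 and C6, and a nitrogen N5 that bears three single bonds, to C6, to the cyclopropyl group and to Si9.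

B3LYP-D3(BJ)/def2-SVP, gas phase, for energies, geometries and harmonic frequencies alike; in this class one molecule passes through the saddle point, and both barriers count from the reactant at its lowest located minimum. Zero-point energy is what a molecule's vibrations keep at absolute zero; a barrier takes in its change from starting point to saddle point. This reaction's barrier: 5.7 kcal/mol in electronic energy, 6.2 kcal/mol with zero-point energy; the correction is +0.5 kcal/mol. In the 46 reactions counted for this class the median correction is +0.5 kcal/mol, four in five from +0.3 kcal/mol to +0.9 kcal/mol. Adding 0.5 kcal/mol to the electronic barrier of each of these reactions gave the one with zero-point energy to within 0.4 kcal/mol in at least four cases in five: the margin to keep. Here: 6.2 kcal/mol by the sum, 6.2 kcal/mol by the calculation: 0.0 kcal/mol apart, inside the margin.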